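`N[CH:7]=[CH2:6].C[N:1]=[N+:3]=[N-:5]`

Two bonds have to be made: C7-N5 forms and C6-N1 forms. Nothing in the drawing is marked as breaking. I start from that.

The partners are `N[CH:7]=[CH2:6]` and `C[N:1]=[N+:3]=[N-:5]`. The alkene carries an amino group on C7, and C6 is its methylene end. The azide carries a methyl group on N1, N3 sits in the middle with the positive formal charge, and N5 is the terminal nitrogen with the negative one. The product is `C[N:1]1[N:3]=[N:5][CH:7](N)[CH2:6]1`. I trace its ring: N1, N3, N5, C7, C6, back to N1. Both formal charges are gone.

What else changes in the drawing? C7-C6 drops to a single bond. N1-N3 drops to a single bond as well. N3 and N5 stay drawn with a double bond between them, and I leave that pair alone.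

At the saddle point the reacting atoms form a ring of five atoms. That geometry, and the minima on both sides of it, were optimised at B3LYP-D3(BJ)/def2-SVP in the gas phase. The other levels are single points on those geometries.

Now my questions. How high is the barrier at the geometry's own level? What do the other levels give for the same saddle point? How many kilocalories does the number move from one level name to the next?

I need a convention before any energy: energies are given in electronic energy at B3LYP-D3(BJ)/def2-SVP in the gas phase, unless something else is named, and a barrier is counted from the separated molecules.

I go through the levels by name, one after another, and on the geometries optimised at B3LYP-D3(BJ)/def2-SVP, the saddle point's and those of the minima on both sides, the barrier in electronic energy above the separated molecules in the gas phase comes to 17.4 kcal/mol at B3LYP-D3(BJ)/def2-SVP, 22.7 kcal/mol at B3LYP/def2-SVP, 25.5 kcal/mol at M06-2X/def2-TZVP and 23.5 kcal/mol at ωB97M-V/def2-TZVP.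

Two of these names differ only by the dispersion term. For that pair, at B3LYP-D3(BJ)/def2-SVP, in electronic energy, the D3(BJ) dispersion term lowers the barrier, counted from the separated molecules, by 5.3 kcal/mol.

Next I take the shifts against the geometry's own level, keeping the order of the levels. Set against B3LYP-D3(BJ)/def2-SVP, M06-2X/def2-TZVP//B3LYP-D3(BJ)/def2-SVP raises the barrier, counted from the separated molecules, by 8.1 kcal/mol, both in electronic energy in the gas phase.

One level is left to place. Set against B3LYP-D3(BJ)/def2-SVP, ωB97M-V/def2-TZVP//B3LYP-D3(BJ)/def2-SVP raises the barrier, counted from the separated molecules, by 6.1 kcal/mol, both in electronic energy in the gas phase.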